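Trust nothing that has to be taken on faith, and begin with what the drawing itself shows: `[N-:1]=[N+:6]=[O:9].C[Si](C)(C)CC[C:7]#[CH:3]>>C[Si](C)(C)CC[c:7]1[n:1][n:6][o:9][cH:3]1`. One partner, `[N-:1]=[N+:6]=[O:9]`, is a chain of three atoms with no substituent at all. N1 stands at one end and bears the formal negative charge; N6 stands in the middle and bears the formal positive charge; O9 stands at the other end and carries no formal charge. The other partner, `C[Si](C)(C)CC[C:7]#[CH:3]`, has its reacting atoms in a carbon-carbon triple bond. C3 is the terminal alkyne carbon and bears one hydrogen. C7 is the inner alkyne carbon and bears the side chain: two methylene groups in a row, then a silicon with three methyl groups. That silicon stands two carbons away from C7, and nothing but hydrogen sits on C3.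

As drawn, from left to right, this step is a 1,3-dipolar cycloaddition of nitrous oxide to an alkyne.

The product side shows what has to happen. In `C[Si](C)(C)CC[c:7]1[n:1][n:6][o:9][cH:3]1` a ring of five atoms runs C7, N1, N6, O9, C3 and back to C7. Two bonds form: O9-C3 joins the oxygen to the hydrogen-bearing carbon, and N1-C7 joins the terminal nitrogen to the carbon with the side chain. The side chain stays on C7 and the hydrogen stays on C3.

Distances and energies have to be checked, and each number has to state its terms: the level is B3LYP-D3(BJ)/def2-SVP in the gas phase and the energies are given in electronic energy, unless something else is named; a barrier is counted from the complex of the two partners. Bond orders are Wiberg bond orders in the IAO basis and charges are IAO charges.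

Take O9 and C3, then N1 and C7: how far apart does each pair stand on the way up, and at what energy? The point at 27% of the stretch of the path in which the bonds change has an electronic energy at B3LYP-D3(BJ)/def2-SVP in the gas phase of 26.8 kcal/mol above the complex of the two partners, with 2.19 Å for O9-C3 (bond order 0.22), 2.12 Å for N1-C7 (0.28).

Where does the transition state lie? The transition state lies at 33% of the stretch of the path in which the bonds change.

Is that place on the path also a measure of how far the bonds have come? Judged by how far the bond changes have come at the transition state, 27% on average (under 40% early, over 60% late), the transition state is early; the per cent of the stretch says where it lies on the way, which is another measure. Along the path the bonds change in one stage.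

How high is the transition state itself? The calculation finds a 27.5 kcal/mol barrier in electronic energy above the complex of the two partners at B3LYP-D3(BJ)/def2-SVP in the gas phase. Beside it stands a 31.6 kcal/mol barrier in electronic energy above the complex of the two partners at ωB97M-V/def2-TZVP//B3LYP-D3(BJ)/def2-SVP in the gas phase.

Back to the same two pairs, O9 with C3 and N1 with C7, past the transition state: what distances and bond orders stand there? The point at 77% of the stretch of the path in which the bonds change has an electronic energy at B3LYP-D3(BJ)/def2-SVP in the gas phase of 5.8 kcal/mol below the complex of the two partners, with 1.68 Å for O9-C3 (bond order 0.85), 1.58 Å for N1-C7 (0.97). From the point at 77% of that stretch the energy has 34.5 kcal/mol yet to fall to the minimum at the product end of the path. The step comes out with a -40.3 kcal/mol reaction energy in electronic energy between the minima at the two ends of the path at B3LYP-D3(BJ)/def2-SVP in the gas phase.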